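Which bonds have to be made and broken, and between which labelled atoms, to take the left side of `C/[N:6]=[C:5](\C)[O:8][C:7](=O)c1ccoc1>>C[N:6]([C:5](C)=[O:8])[C:7](=O)c1ccoc1` to its right side?

The step drawn here, read from left to right, is a Mumm rearrangement.

The bond N6-C7 has to be made, and the bond O8-C7 has to be broken. The left side is one molecule, an imidate acylated on its oxygen: O8 links the imine carbon C5 to the carbonyl carbon C7. C5 is double-bonded to N6 and carries a methyl group. N6 carries a methyl group as well, and as drawn the two methyl groups stand on one side of the C5-N6 double bond, with O8 on the opposite side. C7 holds its own carbonyl oxygen and a furan ring, attached through a ring carbon that is not next to the ring oxygen. Neither side bears a formal charge. The right side is also one molecule, an imide and an isomer of the left-hand molecule: N6 is bonded to both carbonyl carbons, C5 and C7, and keeps its methyl group, which gives it three carbon neighbours and no hydrogen. C5-N6 drops to a single bond. C5-O8 rises to a double bond. On the right, O8 is the carbonyl oxygen of an acetyl group with C5 as its carbonyl carbon.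

Each reaction energy is the difference between the reactant and the product, each at its lowest located minimum: what the product side has, less what the reactant side has; energies, geometries and harmonic frequencies alike come from B3LYP-D3(BJ)/def2-SVP, gas phase; the class is one in which one molecule becomes another; free energies are for ideal gases at 298.15 K, each species at 1 atm. This step's reaction energy: -16.4 kcal/mol in electronic energy, -14.6 kcal/mol in free energy; the correction is +1.8 kcal/mol. +1.1 kcal/mol is the entropy term by itself: with the count of molecules unchanged, translation carries over and rotation nearly so; zero-point energy and thermal enthalpy make up the other +0.7 kcal/mol of the correction. Whatever the class, over 14,077 computed steps in which one molecule becomes another, the largest with 26 non-hydrogen atoms, the median correction is 0.0 kcal/mol, four in five from -1.7 kcal/mol to +2.8 kcal/mol; for any such step of a class not counted here the electronic reaction energy stands as the estimate; margin 2.8 kcal/mol. +1.7 kcal/mol is the median correction of 147 counted steps of this one class; four in five of them lie from +1.0 kcal/mol to +2.3 kcal/mol; this step's own correction lies inside that range. To estimate the reaction energy in free energy of a further step of this class, add 1.7 kcal/mol to its electronic reaction energy and allow 0.7 kcal/mol, that range's farthest reach from its median; such a margin covers the correction alone and says nothing of how accurate either reaction energy is. Worked on this step, the rule by the count of molecules keeps -16.4 kcal/mol; computed: -14.6 kcal/mol; 1.8 kcal/mol apart, inside the count's margin of 2.8 kcal/mol. The class's rule, worked likewise: -16.4 kcal/mol plus 1.7 kcal/mol gives -14.7 kcal/mol, 0.1 kcal/mol from the computed -14.6 kcal/mol, inside the class's margin of 0.7 kcal/mol; on this step the class's rule is the closer of the two.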